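Which bonds are made and broken in `CS[C:9](=[S:6])[O:4][C@H:1](C(C)(C)C)[CH2:3][N+](=O)[O-]>>CS[C:9]([SH:6])=[O:4].CC(C)(C)/[CH:1]=[CH:3]/[N+](=O)[O-]`, and how is the barrier of this step corrected?

The step drawn here, read from left to right, is a Chugaev elimination.

The bond to be made is H3-S6. The bonds to be broken are H3-C3 and C1-O4. Three further bonds change their order: C3-C1 rises to a double bond, O4-C9 rises to a double bond, and C9-S6 drops to a single bond.

The reactant is one molecule. C9 is a thiocarbonyl carbon with three neighbours: S6 by a double bond, O4 by a single bond, and the sulfur of a methylthio group by a single bond. S6 bears no hydrogen on the left side of the arrow, and C9 is its one neighbour. O4 links C9 to C1. C1 is a stereocentre and bears O4, one hydrogen, a tert-butyl group and C3. C3 is a methylene carbon and bears H3, a second hydrogen, the nitro group and C1. The nitro group is drawn with a positive nitrogen and a negative oxygen. The methyl group and its sulfur stay attached to C9 on both sides of the arrow.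

At the saddle point the reacting atoms form a ring of six atoms: S6, C9, O4, C1, C3 and H3.

The right side of the arrow holds two molecules. In one, C9 bears O4 as a carbonyl oxygen, and S6 is a thiol sulfur bearing the former H3. The other is an alkene in which C1 bears the tert-butyl group and C3 bears the nitro group, trans as drawn, with one hydrogen on each of the two carbons.

Both barriers count from the reactant at its lowest located minimum, at B3LYP-D3(BJ)/def2-SVP in the gas phase, with geometries and harmonic frequencies of that level; in this class one molecule passes through the saddle point.

Added here is the change in zero-point energy, the energy that a molecule's vibrations keep even at absolute zero.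

This reaction's barrier: 33.0 kcal/mol in electronic energy, 27.5 kcal/mol with zero-point energy; the correction is -5.5 kcal/mol.

109 reactions of the class are counted: their median correction is -4.5 kcal/mol, and four of five run from -5.2 kcal/mol to -3.6 kcal/mol.

What to try on a further reaction of the class: take off 4.5 kcal/mol, allow a margin of 0.9 kcal/mol; at least four cases in five stayed inside that.

Here: 33.0 kcal/mol less 4.5 kcal/mol leaves 28.5 kcal/mol, against 27.5 kcal/mol computed: 1.0 kcal/mol apart, outside the margin.

How often such an estimate holds was counted on some computed cases of the class; for further cases it may hold less often.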